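`COC(=O)[C:5]#[N+:3][N-:7]C.CC[C:8]#[CH:2]`

The question is how high the barrier of this step is, and how that number depends on the way it is counted. C5 of the first partner carries the ester group and is triply bonded to N3, which bears the positive formal charge. N3 is joined to N7, which bears the negative formal charge and a methyl group. In the second partner, C2 bears a hydrogen and C8 bears the ethyl group. The reaction as drawn is `COC(=O)[C:5]#[N+:3][N-:7]C.CC[C:8]#[CH:2]>>CC[c:8]1[n:7](C)[n:3][c:5](C(=O)OC)[cH:2]1`. As drawn, from left to right, this step is a 1,3-dipolar cycloaddition of a nitrile imine to an alkyne. The two bonds that form, C5-C2 and N7-C8, close a ring of five atoms.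

The forecaster reasoned that this dipole is reactive and that its frontier orbitals lie close to those of a simple alkyne. It assumed that the ester group would lower the acceptor orbital of the dipole and that the ethyl group would slightly raise the donor orbital of the alkyne. The two partners should then be reasonably matched. The forecaster argued that pi bonds would be traded for two new bonds and an aromatic ring. It reasoned that a reactive dipole would be consumed and that the step should run downhill.

How high, then, does the saddle point stand? Unless something else is named, barriers are counted from the separated molecules and given in electronic energy, in the gas phase, at ωB97M-V/def2-TZVP//B3LYP-D3(BJ)/def2-SVP. The calculation finds a barrier of 8.5 kcal/mol at ωB97M-V/def2-TZVP//B3LYP-D3(BJ)/def2-SVP in the gas phase, in electronic energy, above the separated molecules. The blind forecast of 11.0 kcal/mol for the barrier in electronic energy above the separated molecules at ωB97M-V/def2-TZVP//B3LYP-D3(BJ)/def2-SVP in the gas phase was 2.5 kcal/mol too high.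

A second starting point is the complex that the partners form, which gives a barrier of 11.9 kcal/mol at ωB97M-V/def2-TZVP//B3LYP-D3(BJ)/def2-SVP in the gas phase, in electronic energy, above the complex of the two partners. At the level of the geometries, the two zeros can be compared directly: counted from the complex of the two partners the barrier in electronic energy at B3LYP-D3(BJ)/def2-SVP in the gas phase is 5.9 kcal/mol higher than counted from the separated molecules. One caution: in a basis of this size each partner borrows the other's basis functions once the two are close, which lowers the complex and the transition state by a few kcal/mol against the separated molecules (basis-set superposition).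

The next variable is the method applied to fixed structures. One set of structures, the saddle point and the minima on both sides as optimised at B3LYP-D3(BJ)/def2-SVP, gives a barrier in electronic energy above the separated molecules in the gas phase of 3.3 kcal/mol at B3LYP-D3(BJ)/def2-SVP, 8.2 kcal/mol at B3LYP/6-31G(d), 6.3 kcal/mol at M06-2X/6-31G(d), 6.2 kcal/mol at PBE0-D3(BJ)/def2-TZVP and 8.5 kcal/mol at ωB97M-V/def2-TZVP. Set against the level of the geometries, in electronic energy in the gas phase, the change from B3LYP-D3(BJ)/def2-SVP to B3LYP/6-31G(d)//B3LYP-D3(BJ)/def2-SVP raises the barrier, counted from the separated molecules, by 4.9 kcal/mol. Likewise, in electronic energy in the gas phase, the change from B3LYP-D3(BJ)/def2-SVP to M06-2X/6-31G(d)//B3LYP-D3(BJ)/def2-SVP raises the barrier, counted from the separated molecules, by 3.0 kcal/mol. In the same comparison, in electronic energy in the gas phase, the change from B3LYP-D3(BJ)/def2-SVP to PBE0-D3(BJ)/def2-TZVP//B3LYP-D3(BJ)/def2-SVP raises the barrier, counted from the separated molecules, by 2.9 kcal/mol.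

Continuum models of solvent come last. The barrier, counted from the separated molecules, rises by 2.2 kcal/mol on the way from the gas phase into a conductor-like polarizable continuum model of acetonitrile, at B3LYP-D3(BJ)/def2-SVP, in electronic energy, and the barrier, counted from the separated molecules, rises by 2.1 kcal/mol on the way from the gas phase into the SMD (solvation model based on density) continuum model of acetonitrile, at B3LYP-D3(BJ)/def2-SVP, in electronic energy. For the other medium, the barrier, counted from the separated molecules, rises by 1.3 kcal/mol on the way from the gas phase into a conductor-like polarizable continuum model of toluene, at B3LYP-D3(BJ)/def2-SVP, in electronic energy, and the barrier, counted from the separated molecules, rises by 1.3 kcal/mol on the way from the gas phase into the SMD (solvation model based on density) continuum model of toluene, at B3LYP-D3(BJ)/def2-SVP, in electronic energy.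

The step ends in `CCc1cc(C(=O)OC)nn1C`. The step has a reaction energy of -115.9 kcal/mol at ωB97M-V/def2-TZVP//B3LYP-D3(BJ)/def2-SVP in the gas phase, in electronic energy, between the separate, relaxed molecules of the two sides. The blind forecast of -76.0 kcal/mol for the reaction energy in electronic energy between the separate, relaxed molecules of the two sides at ωB97M-V/def2-TZVP//B3LYP-D3(BJ)/def2-SVP in the gas phase was 39.9 kcal/mol too high. The path has a reaction energy of -111.8 kcal/mol at ωB97M-V/def2-TZVP//B3LYP-D3(BJ)/def2-SVP in the gas phase, in electronic energy, between the minima at the two ends of the path. The same path also has a reaction energy of -107.5 kcal/mol at B3LYP-D3(BJ)/def2-SVP in the gas phase, in electronic energy, between the minima at the two ends of the path.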